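The question is how far apart the barriers of this step lie in two kinds of calculation on one set of geometries, and what that allows for a next step of its class. As drawn in `C=N[CH:2]([N:9]=C)[O:5][CH:6]=O>>C=N[CH:2]=[O:5].C=[N:9][CH:6]=O`, the reactant's carbon C2 bears one hydrogen, the ester oxygen O5, the nitrogen N9 and a second nitrogen, and each of these two nitrogens is doubly bonded to a methylene end; O5 links C2 to the formyl carbon C6, which bears one hydrogen and a carbonyl oxygen. The steps of one class all share one pattern of changing bonds between the same elements; in this step a carbon-nitrogen bond forms, a carbon-nitrogen bond breaks, a carbon-oxygen bond breaks and a carbon-oxygen single bond becomes a double bond; the members are steps that start from one molecule, taken from two public data sets and computed anew. Of a structure only the changing bonds, and which of them have an atom in common, decide on membership; 10 non-hydrogen atoms is the largest member's size. The reactant is a formate ester of a carbon that carries two imine nitrogens, and both products are drawn as `C=NC=O`, a formyl group on the nitrogen of a methylene imine. The atoms C2, O5, C6 and N9 are the reacting atoms, and at the saddle point they form a ring of four atoms. At C6, the new bond C6-N9 forms and O5-C6 breaks. At C2, C2-N9 breaks and C2-O5 rises to a double bond. One product holds the new carbonyl group at C2, with O5 as its oxygen; the other holds N9 on the formyl carbon C6. The geometries come from B3LYP-D3(BJ)/def2-SVP; the barriers, electronic energies in the gas phase, count from the minimum at the reactant end of the path. From B3LYP/def2-SVP to B3LYP-D3(BJ)/def2-SVP this step's barrier goes from 35.3 kcal/mol to 34.6 kcal/mol: by -0.7 kcal/mol. The class's own record, 128 steps computed alike: a median move of -0.9 kcal/mol, eight of ten from -2.0 kcal/mol to -0.4 kcal/mol: this step lies inside that span. The class's median move, -0.9 kcal/mol, is smaller than the allowance, so it is the allowance that counts; what carries over to a next step computed alike is the barrier at B3LYP/def2-SVP plus the class's median, with an allowance of 1.1 kcal/mol, as an estimate of the barrier at B3LYP-D3(BJ)/def2-SVP: the sum lay that near in eight of ten or more of the steps counted. With nothing added this step's barrier at B3LYP/def2-SVP lies 0.7 kcal/mol from the one at B3LYP-D3(BJ)/def2-SVP; the class's median brings it to 34.4 kcal/mol, which is 0.2 kcal/mol off: within the allowance. This step belongs to the 128 steps counted.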